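What can be read off `N#Cc1ccc(/[CH:5]=[CH:3]/[O:2][CH2:1][CH:7]=[CH2:6])cc1` before any energy is known? C5 carries the cyanophenyl ring and is doubly bonded to C3, which bears O2. O2 is tied to the methylene C1, and C1 leads through C7 to the terminal C6. On the way to `N#Cc1ccc([C@H:5]([CH2:6][CH:7]=[CH2:1])[CH:3]=[O:2])cc1`, C5-C6 forms and O2-C1 breaks. C3-O2 rises to a double bond, as does C1-C7, while C5-C3 drops to a single bond and C7-C6 does likewise. The reacting atoms form a ring of six atoms at the transition state, and its shape is a boat.

How high would such a saddle point lie? The forecaster reasoned that a boat should cost more than a chair. It thought that the cyanophenyl ring would stabilise the character developing at C5, but it reasoned that some conjugation between ring and vinyl part would be given up. For the reaction energy, the forecaster argued that trading the enol ether for an aldehyde should release energy. It expected the loss of the styrene-type conjugation to trim that release.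

Before a number can mean anything, its convention has to be fixed: unless something else is named, an energy here is an electronic energy at ωB97M-V/def2-TZVP on geometries from B3LYP-D3(BJ)/def2-SVP in the gas phase, and a barrier is counted from the reactant at its lowest located minimum. With that settled, the calculation finds a 36.0 kcal/mol barrier in electronic energy above the reactant at its lowest located minimum at ωB97M-V/def2-TZVP//B3LYP-D3(BJ)/def2-SVP in the gas phase. On the height of the saddle point, the blind forecast of 33.0 kcal/mol for the barrier in electronic energy above the reactant at its lowest located minimum at ωB97M-V/def2-TZVP//B3LYP-D3(BJ)/def2-SVP in the gas phase was 3.0 kcal/mol too low. The two sides are separated by a reaction energy in electronic energy between the separate, relaxed molecules of the two sides at ωB97M-V/def2-TZVP//B3LYP-D3(BJ)/def2-SVP in the gas phase that comes to -14.9 kcal/mol. The blind forecast of -17.0 kcal/mol for the reaction energy in electronic energy between the separate, relaxed molecules of the two sides at ωB97M-V/def2-TZVP//B3LYP-D3(BJ)/def2-SVP in the gas phase was 2.1 kcal/mol too low.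

Is the bare electronic energy the only honest reading of this climb? Zero-point energy is the vibrational energy that a molecule keeps even in its lowest vibrational state. Including it yields a 34.1 kcal/mol barrier in electronic energy with zero-point energy above the reactant at its lowest located minimum at ωB97M-V/def2-TZVP//B3LYP-D3(BJ)/def2-SVP in the gas phase. What does the thermal content add? The answer is that going from electronic energy to enthalpy at B3LYP-D3(BJ)/def2-SVP in the gas phase lowers the barrier, counted from the reactant at its lowest located minimum, by 2.1 kcal/mol. Next in line stands a 34.9 kcal/mol barrier in free energy (harmonic, 1 atm) above the reactant at its lowest located minimum at ωB97M-V/def2-TZVP//B3LYP-D3(BJ)/def2-SVP in the gas phase. Does the handling of the low modes matter? With that treatment the same saddle point has a 34.7 kcal/mol barrier in free energy (low modes after Grimme, 1 atm) above the reactant at its lowest located minimum at ωB97M-V/def2-TZVP//B3LYP-D3(BJ)/def2-SVP in the gas phase. And the standard state? Changing it leaves a 34.7 kcal/mol barrier in free energy (low modes after Grimme, 1 M) above the reactant at its lowest located minimum at ωB97M-V/def2-TZVP//B3LYP-D3(BJ)/def2-SVP in the gas phase.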